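`F/[CH:2]=[CH:7]/[CH:4]=[CH2:6].FC(F)[CH:3]=[O:9]`

What does one fluorine atom on the end of the diene do to this ring closure with an aldehyde?

Start with what both reactions share. The aldehyde `[O:9]=[CH:3]C(F)F` is the partner in each, and the same two bonds form: C6-C3 and C2-O9. C4-C7 rises to a double bond, and C3-O9 drops to a single bond, as do C6-C4 and C7-C2. Each product carries the difluoromethyl group on C3. At the transition state the reacting atoms form a ring of six atoms, endo in both reactions.

Now look at the two reactions as drawn. The fluoro member is `F/[CH:2]=[CH:7]/[CH:4]=[CH2:6].FC(F)[CH:3]=[O:9]>>FC(F)[C@H:3]1[CH2:6][CH:4]=[CH:7][C@@H:2](F)[O:9]1`, and the hydrogen member is `[CH2:6]=[CH:4][CH:7]=[CH2:2].FC(F)[CH:3]=[O:9]>>FC(F)[C@@H:3]1[CH2:6][CH:4]=[CH:7][CH2:2][O:9]1`. The one difference is the group on C2: a fluorine atom in the fluoro member, a hydrogen atom in the hydrogen member. C2 is itself a reacting atom: C2-O9 closes on it.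

That leaves several questions open. How high is the barrier in each member? What charge do C2 and O9 carry at the transition state? Which new bond has come further, and how evenly do the two change? Where does each reaction end?

Take the barrier now. The setting, unless another is named: electronic energy, ωB97M-V/def2-TZVP//B3LYP-D3(BJ)/def2-SVP, the gas phase, with a barrier measured from the separated molecules. In the calculation, from the hydrogen member to the fluoro member the barrier in electronic energy above the separated molecules at ωB97M-V/def2-TZVP//B3LYP-D3(BJ)/def2-SVP in the gas phase goes down by 3.7 kcal/mol, from 19.5 kcal/mol to 15.8 kcal/mol.

Next, look inside each transition state. For what follows, the bond orders are of Wiberg's kind, in the IAO basis and the charges are IAO charges, at B3LYP-D3(BJ)/def2-SVP. Begin with C2-O9, the bond that closes on the changed atom. What charge sits at its carbon end? In the optimised structures, the charge on C2 at the transition state of the hydrogen member, -0.13 e, is more negative than that at the transition state of the fluoro member, 0.29 e. And at its oxygen end? The charge on O9 at the transition state of the hydrogen member, -0.44 e, is more positive than that at the transition state of the fluoro member, -0.47 e.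

The other new bond is C6-C3, at the opposite end of the diene. For this end and for the overall progress of the two bonds, the two members are about the same in the mean share of their change in bond order that the two forming bonds have made, the charge on C6 and the charge on C3, all at the transition state.

Which of the two new bonds has come further in the fluoro member? At the transition state of the fluoro member, C6-C3 is further along than C2-O9. How evenly do the bonds change? The synchronicity at the transition state of the fluoro member, 0.69, is smaller than that at the transition state of the hydrogen member, 0.82. Where on the path do the saddle points stand? The transition state is early in both members.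

Where does each reaction end? By the calculation, the reaction energy in electronic energy between the separate, relaxed molecules of the two sides at ωB97M-V/def2-TZVP//B3LYP-D3(BJ)/def2-SVP in the gas phase for the hydrogen member, -33.9 kcal/mol, is higher than that for the fluoro member, -41.1 kcal/mol.

Finally, for a second pair of barriers, the barrier in electronic energy above the separated molecules at B3LYP-D3(BJ)/def2-SVP in the gas phase for the hydrogen member, 13.8 kcal/mol, is higher than that for the fluoro member, 9.5 kcal/mol.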